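`CCO[C@@H](C)[CH:3]=[O+:7][BH3-:8]`

Note to self, reading the drawing: C3 is an aldehyde carbon, with a stereocentre right next to it that bears a methyl group and an ethoxy group; its carbonyl oxygen O7 is tied to boron, B8, in `CCO[C@@H](C)[CH:3]=[O+:7][BH3-:8]>>CCO[C@@H](C)[CH2:3][O:7][BH2:8]`. As drawn, from left to right, this step is a hydride shift from boron to carbon in the Lewis adduct of a borane and a carbonyl compound. Left side: a single molecule, the adduct, drawn with a formal positive charge on O7 and a formal negative charge on B8, and with three hydrogens on B8, H8 among them. Right side: again a single molecule, an alkoxyborane, drawn with no formal charge anywhere and with two hydrogens on B8. New on the product side is the H8-C3 bond, and C3 is now a methylene carbon. Gone is the B8-H8 bond. C3-O7 drops to a single bond. Throughout this class one molecule becomes another; everything here is at B3LYP-D3(BJ)/def2-SVP in the gas phase, the geometries and harmonic frequencies too; both reaction energies are taken between the reactant and the product, each at its lowest located minimum, the reactant side's energy being taken off the product side's; each species counts as an ideal gas at 1 atm, 298.15 K. For this step the calculation gives a reaction energy of -39.1 kcal/mol in electronic energy and of -36.2 kcal/mol in free energy: its correction is +2.9 kcal/mol. +0.5 kcal/mol is the entropy term by itself: with the count of molecules unchanged, translation carries over and rotation nearly so; zero-point energy and thermal enthalpy make up the other +2.4 kcal/mol of the correction. Across all classes, over 14,077 computed steps in which one molecule becomes another (none larger than 26 non-hydrogen atoms), 0.0 kcal/mol is the median correction, and from -1.7 kcal/mol to +2.8 kcal/mol lie four in five; for a step whose class is not counted, that gives: the electronic reaction energy as it stands, margin 2.8 kcal/mol. The 253 steps counted for this class have their median correction at +2.8 kcal/mol, and four in five of the corrections lie between +1.7 kcal/mol and +3.7 kcal/mol; this step lies inside that range. Knowing the class sharpens the estimate: add 2.8 kcal/mol to the electronic reaction energy of a further step to reach the one in free energy, margin 1.1 kcal/mol, as far as that range reaches from the median; both margins are on the correction between the two kinds of energy, neither on the level's own error. Here the rule by the count of molecules leaves -39.1 kcal/mol as it stands, and the calculation gives -36.2 kcal/mol: a gap of 2.9 kcal/mol, outside that rule's margin of 2.8 kcal/mol. By the class's median, -39.1 kcal/mol plus 2.8 kcal/mol, the estimate for this step is -36.3 kcal/mol: a gap of 0.1 kcal/mol to the computed -36.2 kcal/mol, inside the class's margin of 1.1 kcal/mol; on this step the class's rule is the closer of the two.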